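`[CH:7]#[N+:1][CH2-:6].CC(C)(C)[C:5]#[CH:4]>>CC(C)(C)[C:5]1=[CH:4][CH:7]=[N:1][CH2:6]1`

`[CH:7]#[N+:1][CH2-:6].O=[N+]([O-])c1ccc([C:5]#[CH:4])cc1>>O=[N+]([O-])c1ccc([C:5]2=[CH:4][CH:7]=[N:1][CH2:6]2)cc1`

The two reactions drawn here belong to one class: read from left to right, each is a 1,3-dipolar cycloaddition of a nitrile ylide to an alkyne.

The two structures differ at one place: the group on C5 is a tert-butyl group in the tert-butyl member and a 4-nitrophenyl group in the 4-nitrophenyl member. That group stands directly on C5, an atom that gains a bond in the reaction. The nitrile ylide is the same molecule in both members: C7, a carbon bearing one hydrogen, is triply bonded to N1, which carries the positive formal charge, and N1 is also bonded to the methylene carbon C6, which carries the negative formal charge. Each alkyne is terminal, with C4 bearing one hydrogen and C5 bearing the varied group. In the 4-nitrophenyl member, the nitro group stands on the ring carbon opposite the one bonded to C5. In both members, C7-C4 and C6-C5 form, and no bond breaks. C4-C5 drops to a double bond. Each product is a five-membered ring holding one nitrogen. In that ring, C4 is double-bonded to C5, C7 is double-bonded to N1, and C6 remains a methylene carbon, now lying between N1 and C5, which still bears the varied group.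

At 1.0 kcal/mol or less a gap counts as too close to call; both members' barriers are counted from the separated molecules; the barriers are given in electronic energy, all of them at B3LYP-D3(BJ)/def2-SVP; one set of geometries, from the gas phase, serves both media.

In the gas phase the barrier is 8.9 kcal/mol for the tert-butyl member and 3.3 kcal/mol for the 4-nitrophenyl member, a gap of 5.6 kcal/mol with the 4-nitrophenyl member as the lower.

The tert-butyl member's barrier stands at 10.1 kcal/mol and the 4-nitrophenyl member's at 3.8 kcal/mol in a conductor-like polarizable continuum model of toluene: the 4-nitrophenyl member has the lower barrier, by 6.3 kcal/mol.

Between the gas phase and the conductor-like model of toluene the two barriers move by +1.2 kcal/mol (the tert-butyl member) and +0.5 kcal/mol (the 4-nitrophenyl member): the gap (the 4-nitrophenyl member's barrier less the tert-butyl member's) goes from -5.6 kcal/mol to -6.3 kcal/mol and so moves by 0.7 kcal/mol.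

Over 164 counted pairs, made of 191 reactions of this class, by size, the median move is 1.0 kcal/mol for a barrier and 0.3 kcal/mol for a gap, and eight gaps of ten move by 0.5 kcal/mol or less; where the gap is called in the gas phase, in 113 pairs, the order holds in the conductor-like model of toluene in 108, turns in none and is too close to call in 5; the count takes in this pair too.

As for a further pair of this class, the gap in the conductor-like model of toluene is estimated as the gap in the gas phase, plus or minus 0.5 kcal/mol in eight cases of ten; against a gap's 0.3 kcal/mol, a barrier's own median move is 1.0 kcal/mol: twice as much or more; what is counted is what the change of medium does to a pair's gap, not the error of the continuum model.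

Worked on this pair: a move of 0.7 kcal/mol, beyond the allowance of 0.5 kcal/mol; the order of the two holds, with the 4-nitrophenyl member the lower in the gas phase as in the conductor-like model of toluene.

How often such an estimate holds was counted on some computed cases of the class; for further cases it may hold less often.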